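The forecaster could see the structures, the bonds that change, the level and the medium; it could see no number from the calculation. Let us put the same drawing on the board and stand where it stood: `CC(C)Oc1cccc(-[c:6]2[n:1][s:4][c:9](=O)[o:8]2)c1>>CC(C)Oc1cccc([C:6]#[N+:1][S-:4])c1.O=[C:9]=[O:8]`.

As drawn, from left to right, this step is a loss of carbon dioxide from a 1,3,4-oxathiazol-2-one to a nitrile sulfide.

We begin by reading the drawing slowly. The molecule on the left holds a five-membered ring. Walking round that ring, we pass C6, N1, S4, C9 and O8. C9 carries an exocyclic oxygen. C6 carries the aryl ring, and an isopropoxy group stands meta on that ring. Two bonds break: C6-O8 and S4-C9. C9 leaves with O8 and its exocyclic oxygen as carbon dioxide, while C6, N1 and S4 remain as the nitrile sulfide.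

What would one expect from this drawing alone? The forecaster thought the aryl group should stabilise the developing dipole somewhat. The forecaster judged the isopropoxy group to be a spectator. It expected a barrier typical of an unactivated ring of this kind, and it guessed a figure from the heating such rings should need. The forecaster reasoned that the two bonds should break unevenly, since carbon dioxide should be far more stable than the nitrile sulfide. It reasoned that S4-C9 would be the longer and weaker bond, and that it would be the more stretched at the transition state. C6-O8 was thought to lag behind with a smaller stretch. The forecaster pictured a ring opened partway with the dipole still unformed, so the transition state should sit near the middle of the path.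

Now we leave the drawing and turn to the calculation. Unless something else is named, an energy here is an electronic energy at M06-2X/def2-TZVP on geometries from B3LYP-D3(BJ)/def2-SVP in the gas phase, and a barrier is counted from the minimum at the reactant end of the path. How high is the climb? The calculation gives a 39.2 kcal/mol barrier in electronic energy above the minimum at the reactant end of the path at M06-2X/def2-TZVP//B3LYP-D3(BJ)/def2-SVP in the gas phase. The blind forecast of 33.0 kcal/mol for the barrier in electronic energy above the minimum at the reactant end of the path at M06-2X/def2-TZVP//B3LYP-D3(BJ)/def2-SVP in the gas phase lies 6.2 kcal/mol under the calculated value.

Next come the distances, one bond at a time. On the left of the board we write C6-O8 at 1.37 Å at the reactant end of the path, and on the right C6-O8 at 2.06 Å at the transition state. The forecast of 1.85 Å for C6-O8 is 0.21 Å shorter than the calculated value.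

For the sulfur-carbon bond the two entries are S4-C9 at 1.79 Å at the reactant end of the path and S4-C9 at 2.17 Å at the transition state. The forecast of 2.35 Å for S4-C9 is 0.18 Å longer than the calculated value. The guess that S4-C9 would be the more stretched, with C6-O8 lagging behind, does not hold: C6-O8 has stretched further.

Distances give us one measure, and we now add a second. The bond orders are of Wiberg's kind, in the IAO basis and the charges are IAO charges, at B3LYP-D3(BJ)/def2-SVP. The bond order of S4-C9 at the transition state, 0.55, is larger than that of C6-O8, 0.26. Beside these we write C6-N1 with a bond order of 2.23 at the transition state and C9-O8 with a bond order of 1.53.

Let us also look at the charges, keeping each atom's two values side by side. The sulfur atom gives S4 with a charge of 0.35 e at the reactant end of the path and S4 with a charge of 0.12 e at the transition state. The carbonyl carbon gives C9 with a charge of 0.37 e at the reactant end of the path and C9 with a charge of 0.51 e at the transition state. The ring oxygen gives O8 with a charge of -0.30 e at the reactant end of the path and O8 with a charge of -0.44 e at the transition state.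

How far has each breaking bond travelled? C6-O8 has covered 74% of the way to its product bond order, and S4-C9 has covered 48% of the way to its product bond order. On average the two breaking bonds stand at 61% of their change in bond order. For the pair as a whole, the computed path has a synchronicity of 0.78 at the transition state. The path has a single stage.

That leaves one question on the board: where on the path does the saddle point stand? The blind forecast that the transition state would be central does not hold: the saddle point is late.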